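In `C[N:2]([CH:9]=[O:3])[Si:8](C)(C)C` the nitrogen N2 bears a methyl group, a trimethylsilyl group through Si8, and the carbonyl carbon C9, which in turn carries O3 and one hydrogen. The reaction as drawn is `C[N:2]([CH:9]=[O:3])[Si:8](C)(C)C>>C/[N:2]=[CH:9]/[O:3][Si:8](C)(C)C`, a shift of the silicon from nitrogen to oxygen. Si8-O3 forms and Si8-N2 breaks. N2-C9 rises to a double bond, and C9-O3 drops to a single bond. In `C[N:2]([C:9](=[O:3])c1ccco1)[Si:8](C)(C)C` the hydrogen on C9 is replaced by a 2-furyl group, and nothing else differs; its product is `C/[N:2]=[C:9](/[O:3][Si:8](C)(C)C)c1ccco1`. The varied group therefore stands on a reacting atom: C9 neither forms nor breaks a bond, yet both of its bonds to the heteroatoms change order. N2 and O3, the two atoms between which the silicon passes, are its direct neighbours.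

What does a ring on C9 do to the barrier of this shift, and what do the bonds and charges look like at each transition state? The level is ωB97M-V/def2-TZVP//B3LYP-D3(BJ)/def2-SVP in the gas phase and the energies are given in electronic energy, unless something else is named; a barrier is counted from the reactant at its lowest located minimum. Going from the hydrogen member to the 2-furyl member lowers the barrier in electronic energy above the reactant at its lowest located minimum at ωB97M-V/def2-TZVP//B3LYP-D3(BJ)/def2-SVP in the gas phase by 4.5 kcal/mol, from 18.8 kcal/mol to 14.3 kcal/mol.

The transition states come next. The bond orders are of Wiberg's kind, in the IAO basis and the charges are IAO charges, at B3LYP-D3(BJ)/def2-SVP. O3 is the atom that takes up the silicon, and it is bonded directly to the carbon that carries the varied group. The saddle point carries a charge of -0.52 e on O3 at the transition state of the hydrogen member, beside a charge of -0.54 e on O3 at the transition state of the 2-furyl member. The two bonds at silicon are then the ones to look at, Si8-O3 and then Si8-N2, along with the charges on silicon and nitrogen. The two members are about the same in the mean share of their change in bond order that the two forming and breaking bonds have made, the charge on Si8, the charge on N2 and the synchronicity, all at the transition state. As for the position of the saddle point along the path, the transition state is central in both members.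

Where does the step end in each case? The reaction energy in electronic energy between the separate, relaxed molecules of the two sides at ωB97M-V/def2-TZVP//B3LYP-D3(BJ)/def2-SVP in the gas phase for the hydrogen member, 1.6 kcal/mol, and that for the 2-furyl member, 1.2 kcal/mol, are about the same.

How far does the effect on the barrier hang on the method? The barrier in electronic energy above the reactant at its lowest located minimum at B3LYP-D3(BJ)/def2-SVP in the gas phase for the 2-furyl member, 16.4 kcal/mol, is lower than that for the hydrogen member, 21.4 kcal/mol.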